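The forecaster could see the drawn structures and the bonds that change, and none of the calculation's numbers. Drawn out, the step is `CN1N(c2ccccc2)C(=O)[C:1]([C@@H]1CC)=[CH2:8].[N:3](C)(C)[CH2:5]>>C1([C:1]([C@@H](N(C)N1c1ccccc1)CC)[CH2:8][CH2:5][N:3](C)C)=O`.

The drawing shows an addition of a carbon radical at the unsubstituted end of an alkene that bears a carbonyl group.

Which bonds are at stake? One new bond forms, C8-C5. C8 is the methylene end of the double bond on the ring, and C5 is the radical carbon bonded to N3. In the product C8-C1 becomes single, and the unpaired electron stands on ring carbon C1.

How high should the barrier be? The forecaster reasoned that the lone pair on N3 would make the radical strongly nucleophilic. It judged the alkene to be an acrylamide-type acceptor with a low-lying empty orbital. C8 should be easy to reach because it carries only hydrogens. The forecaster expected a clearly exothermic addition, since a carbon-carbon sigma bond would replace a pi bond. It reasoned that the new radical at C1 would be tertiary and delocalised into the carbonyl group. The forecaster judged that the ethyl group would add little cost. All this should give an early transition state with a low intrinsic barrier. The forecaster argued that the weak contacts holding the radical against the ring and the phenyl group would have to be given up, and that this loss would add to the barrier.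

How long should the forming bond be? The forecaster reasoned that an early transition state would leave C8-C5 long, beyond the value for a neutral, less polarised radical addition.

What energies does the calculation give? In what comes now, numbers mean gas-phase electronic energy, counted from the partners' complex. OrbMol v2 (a neural network potential) provided both geometries and energies.

The step as a whole comes with a -21.0 kcal/mol reaction energy from the first minimum to the last.

And the height of the climb? This addition has a barrier that comes to 3.3 kcal/mol. The blind forecast of 5.5 kcal/mol for the barrier lay 2.2 kcal/mol too high. Only one starting arrangement and conformer of the partners was followed.

What do the two neighbouring bonds look like? The optimised structures show C8-C1 measuring 1.32 Å at the reactant end of the path and N3-C5 at 1.37 Å at the start of the path. Next come C8-C1 at 1.35 Å at the transition state and N3-C5 at 1.36 Å at the saddle point. Then come C8-C1 at 1.47 Å at the path's end and N3-C5 at 1.45 Å at the product end of the path.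

What remains is the new bond. The computed structures have C8-C5 at 1.55 Å at the product end and C8-C5 at 2.41 Å at the transition state. The forecast of 2.39 Å for C8-C5 came out 0.02 Å too short. The potential approximates ωB97M-V with def2-TZVPD.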